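The bonds to make in `CC(=O)[N-:4][N+:5](C)=[CH2:3].CO[C:6](C)=[CH2:7]>>CO[C@:6]1(C)[CH2:3][N:5](C)[N:4](C(C)=O)[CH2:7]1` are C3-C6 and N4-C7, both new on the product side. C3-N5 drops to a single bond, and C6-C7 drops to a single bond. The step drawn here, read from left to right, is a 1,3-dipolar cycloaddition of an azomethine imine to an alkene.

The left side has two molecules. The azomethine imine is `CC(=O)[N-:4][N+:5](C)=[CH2:3]`: N5 carries a formal positive charge, N4 carries a formal negative charge, and C3 is the methylene end, double-bonded to N5. An acetyl group sits on N4, and a methyl group sits on N5. The alkene is `CO[C:6](C)=[CH2:7]`, an enol ether. Its C6 carries a methoxy group and a methyl group, while C7 is a plain methylene end with two hydrogens.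

The pairing as drawn is specific: the methylene end C3 of the azomethine imine goes to the substituted alkene carbon C6, and the negatively charged N4 goes to the methylene end C7. The right side has one molecule, `CO[C@:6]1(C)[CH2:3][N:5](C)[N:4](C(C)=O)[CH2:7]1`, a pyrazolidine, which is a saturated five-membered ring with two adjacent nitrogens. The formal charges on N4 and N5 are gone as drawn. C6 is now a ring carbon with four non-hydrogen neighbours, and the drawing gives it a defined configuration.

Geometries, harmonic frequencies and energies are all computed at B3LYP-D3(BJ)/def2-SVP in the gas phase; the class is one in which two molecules become one; each reaction energy is the difference between the separate, relaxed molecules of the two sides: what the product side has, less what the reactant side has. This step has an electronic reaction energy of -40.8 kcal/mol; with zero-point energy it stands at -36.6 kcal/mol: a correction of +4.2 kcal/mol. The correction is a change in zero-point energy, the energy that every vibration keeps even at absolute zero: two molecules end as one, so free motion has turned into further vibrations, and the product side holds more zero-point energy. Over 22,029 computed steps of every class in which two molecules become one (up to 28 non-hydrogen atoms), the correction has a median of +4.5 kcal/mol, and four in five lie between +3.4 kcal/mol and +5.6 kcal/mol; where no class is known, add 4.5 kcal/mol to the electronic reaction energy and keep a margin of 1.1 kcal/mol. That count is mostly of cycloadditions, though, and a whole class of any kind can lie outside its margin. Set apart as this class, 238 counted steps show a median correction of +4.7 kcal/mol, with +4.3 kcal/mol to +5.1 kcal/mol for four in five; this step's own correction lies under that range. For a further step of the class: add 4.7 kcal/mol to its electronic reaction energy to obtain the one with zero-point energy; margin 0.4 kcal/mol, as far as that range reaches from the median; what the margin covers is the correction's spread, not the error of a reaction energy. For this step the count of molecules alone leads to -36.3 kcal/mol, the calculation to -36.6 kcal/mol: a gap of 0.3 kcal/mol, inside the count's margin of 1.1 kcal/mol. By the class's median, -40.8 kcal/mol plus 4.7 kcal/mol, the estimate for this step is -36.1 kcal/mol: a gap of 0.5 kcal/mol to the computed -36.6 kcal/mol, outside the class's margin of 0.4 kcal/mol; here the coarser rule comes nearer.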